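`CC(=O)[N-:4]/[N+:9](C)=[N:6]/C1CC1.C[CH:2]=[CH2:5]`

An acetyl group sits on N4, a methyl group on N9 and a cyclopropyl group on N6 in the reaction as drawn, `CC(=O)[N-:4]/[N+:9](C)=[N:6]/C1CC1.C[CH:2]=[CH2:5]>>CC(=O)[N:4]1[N:9](C)[N:6](C2CC2)[C@@H:2](C)[CH2:5]1`. The step drawn here, read from left to right, is a 1,3-dipolar cycloaddition of an azimine to an alkene. The azimine `CC(=O)[N-:4]/[N+:9](C)=[N:6]/C1CC1` is an open chain of three nitrogen atoms in the order N4, N9, N6, with the formal negative charge on N4, the formal positive charge on N9 and a double bond N6-N9. The alkene `[CH2:5]=[CH:2]C` is propene, whose double bond C2-C5 links C2, the carbon that bears a methyl group, to the terminal methylene carbon C5. The product `CC(=O)[N:4]1[CH2:5][C@H:2](C)[N:6](C2CC2)[N:9]1C` is one neutral molecule built on a five-membered ring, whose members in sequence are N4, N9, N6, C2 and C5. Two bonds form: N6-C2 links the terminal nitrogen N6 to the substituted alkene carbon, and N4-C5 links N4 to the methylene carbon. N6-N9 drops to a single bond, and C2-C5 drops to a single bond. The formal charges on N4 and N9 are gone from the product. C2 is a stereocentre in the product, drawn with a defined configuration. Throughout this class two molecules become one; the two reaction energies told here are taken between the separate, relaxed molecules of the two sides, as the product side's energy less the reactant side's; energies, geometries and harmonic frequencies alike come from B3LYP-D3(BJ)/def2-SVP, gas phase. This step's reaction energy: -47.6 kcal/mol in electronic energy, -42.5 kcal/mol with zero-point energy; the correction is +5.1 kcal/mol. The correction is a change in zero-point energy, the energy that every vibration keeps even at absolute zero: where two molecules join, part of their translation and rotation turns into new vibrations, which add to the product side's zero-point energy. Leaving the class aside and counting all 22,029 computed steps in which two molecules become one, none larger than 28 non-hydrogen atoms, the correction has a median of +4.5 kcal/mol, and four in five lie between +3.4 kcal/mol and +5.6 kcal/mol; where no class is known, add 4.5 kcal/mol to the electronic reaction energy and keep a margin of 1.1 kcal/mol. That margin comes from the classes counted, most of them cycloadditions, and holds less often outside them. The 232 steps counted for this class have their median correction at +4.6 kcal/mol, and four in five of the corrections lie between +4.2 kcal/mol and +5.1 kcal/mol; the step told here stands at the upper end of that range. The reaction energy with zero-point energy of a further step of this class is estimated by its electronic reaction energy plus 4.6 kcal/mol, the margin being 0.5 kcal/mol, as far as that range reaches from the median; a margin here is on the correction alone, not on the reaction energy's own accuracy. Worked on this step, the rule by the count of molecules gives -43.1 kcal/mol; computed: -42.5 kcal/mol; 0.6 kcal/mol apart, inside the count's margin of 1.1 kcal/mol. With the class's median instead, -47.6 kcal/mol plus 4.6 kcal/mol makes -43.0 kcal/mol, 0.5 kcal/mol away from the computed -42.5 kcal/mol, inside the class's margin of 0.5 kcal/mol; here the class's rule comes nearer.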